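Start with the drawn structures. In `C[C:4](C)=[N:5][CH2:1]O` the carbon C4 carries two methyl groups and a double bond to N5, and N5 holds the methylene C1, which bears a hydroxyl group. The partner `[O:8]=[CH2:9]` is a plain carbonyl compound: O8 doubly bonded to C9, with only hydrogens on that carbon. The product `C[C:4](C)([N:5]1[O:8][CH2:9]1)[CH2:1]O` has a three-membered ring made of one nitrogen, one oxygen and one carbon, and the hydroxymethyl group has moved.

Going through the bonds one at a time: C9-N5 forms and N5-O8 forms, which ties both ends of the carbonyl group to the same nitrogen. C1-N5 breaks and C4-C1 forms, so the hydroxymethyl group shifts from nitrogen to the neighbouring carbon. C4-N5 drops to a single bond, and C9-O8 drops to a single bond as well. All of this is written as one step.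

How high is the barrier for so much reshuffling in one go, and how does the number depend on the level chosen? For the bookkeeping, the level is B3LYP-D3(BJ)/def2-SVP in the gas phase and the energies are given in electronic energy, unless something else is named; a barrier is counted from the separated molecules. The saddle point and the minima on both sides were optimised at B3LYP-D3(BJ)/def2-SVP; every other level is a single point on those geometries.

The shifts come before the barriers. As for the dispersion correction, at B3LYP-D3(BJ)/def2-SVP, in electronic energy, the D3(BJ) dispersion term lowers the barrier, counted from the separated molecules, by 5.5 kcal/mol. What does the change to M06-2X/def2-TZVP do? According to the computed energies, going from B3LYP-D3(BJ)/def2-SVP to M06-2X/def2-TZVP//B3LYP-D3(BJ)/def2-SVP, in electronic energy in the gas phase, raises the barrier, counted from the separated molecules, by 3.7 kcal/mol.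

Now the barriers themselves: the barrier in electronic energy above the separated molecules in the gas phase, always with the saddle point and the minima on both sides as optimised at B3LYP-D3(BJ)/def2-SVP, comes to 75.7 kcal/mol at B3LYP-D3(BJ)/def2-SVP, 81.2 kcal/mol at B3LYP/def2-SVP and 79.4 kcal/mol at M06-2X/def2-TZVP.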